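`CC(C(C)C)=[C:9]=[O:7].C[C:2](F)=[C:8]=O`

Two bonds have to be made, C2-C9 and C8-O7, and two double bonds have to give way to single ones, C2-C8 and C9-O7, in `CC(C(C)C)=[C:9]=[O:7].C[C:2](F)=[C:8]=O>>C/C(C(C)C)=[C:9]1/[O:7][C:8](=O)[C@:2]1(C)F`. As drawn, from left to right, this step is a [2+2] cycloaddition of two ketenes to a 4-alkylidene beta-lactone (the diketene type).

The molecule on the left is a ketene whose central carbon is C9. C9 is double-bonded to O7 on one side and, on the other, to an unlabelled carbon that carries a methyl group and an isopropyl group. The molecule on the right is a ketene as well, with C8 as its central carbon. C8 is double-bonded to an unlabelled oxygen on one side and to C2 on the other, and C2 carries a methyl group and a fluorine atom.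

The new bonds join the two molecules crosswise. C9, the central carbon of the left-hand ketene, bonds to C2, the substituted end of the right-hand ketene. C8, the central carbon of the right-hand ketene, bonds to O7, the oxygen of the left-hand ketene. In the same step C2-C8 drops to a single bond and C9-O7 drops to a single bond.

The product has a new ring of four atoms: C2, C8, O7 and C9. C8 now bears the ring oxygen O7 and its own carbonyl oxygen. C9 bears O7 and C2, with its double bond pointing out of the ring to the carbon with the methyl and isopropyl groups. C2 is a stereocentre with its methyl group and fluorine atom, drawn in one defined configuration.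

The geometries come from B3LYP-D3(BJ)/def2-SVP; the barriers, electronic energies in the gas phase, count from the separated molecules. The barrier of this step: 14.0 kcal/mol at B3LYP-D3(BJ)/def2-SVP; 17.1 kcal/mol at B3LYP-D3(BJ)/def2-TZVP; the move, +3.1 kcal/mol. For that change the class's median is +2.5 kcal/mol over 266 steps computed alike; eight of ten lie between +1.2 kcal/mol and +3.4 kcal/mol; this step lies inside that span. Add the class's median to a barrier at B3LYP-D3(BJ)/def2-SVP: in eight of ten or more of these steps the sum lay within 1.3 kcal/mol of the barrier at B3LYP-D3(BJ)/def2-TZVP; on a next step of the class allow for as much. Held against this step: the sum, 16.5 kcal/mol, lies 0.6 kcal/mol from the barrier at B3LYP-D3(BJ)/def2-TZVP, 17.1 kcal/mol: inside the allowance.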